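`F/[CH:1]=[CH:2]/[CH:9]=[CH2:3].O=C1C=C(Br)C(=O)[CH:5]=[CH:7]1`

Two carbon-carbon bonds have to be made: C3-C7 forms and C1-C5 forms, and no bond of either molecule is broken outright. The partners are the diene `C=C/C=C/F`, written with labels as `F/[CH:1]=[CH:2]/[CH:9]=[CH2:3]`, and the bromo-substituted quinone `O=C1C=CC(=O)C(Br)=C1`, written with labels as `O=C1C=C(Br)C(=O)[CH:5]=[CH:7]1`. In the diene, C1 bears the fluorine and C3 is the methylene end; C2 and C9 lie between them. In the quinone, C5 and C7 are the two hydrogen-bearing carbons of the ring double bond that carries no bromine. The drawn structures fix the remaining changes. C3-C9 drops to a single bond, C2-C1 drops to a single bond, and C7-C5 drops to a single bond, while C9-C2 rises to a double bond. The product `O=C1C(Br)=CC(=O)[C@H:7]2[CH2:3][CH:9]=[CH:2][C@H:1](F)[C@@H:5]12` thus holds a new cyclohexene ring joined to the quinone ring along C7-C5, with stereocentres at C1, C5 and C7. At the saddle point the reacting atoms form a ring of six atoms, and its shape is exo.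

How high is the barrier of this step, and by how much does the number differ when the energy is evaluated at another level? A convention comes before any energy: the level is B3LYP-D3(BJ)/def2-SVP in the gas phase and the energies are given in electronic energy, unless something else is named; a barrier is counted from the separated molecules. The saddle point and the minima on both sides were optimised at that level; each other level enters as a single point on those structures.

The shifts come before the barriers. For the one alternative, set against B3LYP-D3(BJ)/def2-SVP, ωB97M-V/def2-TZVP//B3LYP-D3(BJ)/def2-SVP raises the barrier, counted from the separated molecules, by 6.9 kcal/mol, both in electronic energy in the gas phase. For the other, set against B3LYP-D3(BJ)/def2-SVP, ωB97X-D/def2-TZVP//B3LYP-D3(BJ)/def2-SVP raises the barrier, counted from the separated molecules, by 8.1 kcal/mol, both in electronic energy in the gas phase.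

What do the barriers themselves amount to, in the same order of levels? For this cycloaddition, the barrier in electronic energy above the separated molecules in the gas phase, always with the saddle point and the minima on both sides as optimised at B3LYP-D3(BJ)/def2-SVP, comes to 9.7 kcal/mol at B3LYP-D3(BJ)/def2-SVP, 16.5 kcal/mol at ωB97M-V/def2-TZVP and 17.8 kcal/mol at ωB97X-D/def2-TZVP.

What of the energy set free between the two sides? At the geometry's own level the computation yields a -42.7 kcal/mol reaction energy in electronic energy between the separate, relaxed molecules of the two sides at B3LYP-D3(BJ)/def2-SVP in the gas phase. The single points on the same set of structures give a -45.5 kcal/mol reaction energy in electronic energy between the separate, relaxed molecules of the two sides at ωB97M-V/def2-TZVP//B3LYP-D3(BJ)/def2-SVP in the gas phase. The remaining level returns a -43.6 kcal/mol reaction energy in electronic energy between the separate, relaxed molecules of the two sides at ωB97X-D/def2-TZVP//B3LYP-D3(BJ)/def2-SVP in the gas phase.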